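The groups at the reacting atoms can be read straight from the drawing: `CO[c:1]1[cH:8][cH:6][cH:7]c(=O)[o:10]1.CC(=O)[C:5]#[CH:2]>>CO[C@@:1]12[CH:8]=[CH:6][C@@H:7](C(=O)[O:10]1)[CH:2]=[C:5]2C(C)=O`. The step drawn here, read from left to right, is a Diels-Alder reaction of a 2-pyrone with an alkyne.

The pyrone is a lactone ring carrying a methoxy group. That methoxy group stands on C1, which also bears the ring oxygen O10. C7, the other reacting position of the ring, carries a hydrogen and stands next to the lactone carbonyl carbon. The alkyne is terminal: C2 carries a hydrogen, and C5 carries an acetyl group, whose carbonyl carbon stands directly on the triple bond.

The product is one molecule, a bicyclic lactone with C1 and C7 as its two bridgehead atoms. Two bonds form: C7-C2 joins the two hydrogen-bearing reacting carbons, and C1-C5 joins the methoxy-bearing carbon to the acetyl-bearing carbon. No bond drawn on the left is gone on the right. The C2-C5 triple bond is a double bond on the product side, with the acetyl group on C5. In the former pyrone ring, C8-C1 drops to a single bond, C7-C6 drops to a single bond, and C6-C8 rises to a double bond. C1 and C7 are both saturated carbons in the product, which is drawn with a defined configuration at each.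

The geometries, the harmonic frequencies and the energies all come from one level, B3LYP-D3(BJ)/def2-SVP in the gas phase; the class is one in which two molecules become one; a reaction energy here is the product side's energy less the reactant side's, taken between the separate, relaxed molecules of the two sides. This step has an electronic reaction energy of -34.3 kcal/mol; with zero-point energy it stands at -30.2 kcal/mol: a correction of +4.1 kcal/mol. Zero-point energy is what vibrations hold even at absolute zero; two molecules end as one, so free motion has turned into further vibrations, and the product side holds more zero-point energy. Over all 22,029 computed steps in which two molecules become one, whatever their class, none larger than 28 non-hydrogen atoms, the median of the corrections is +4.5 kcal/mol and four in five fall between +3.4 kcal/mol and +5.6 kcal/mol; so a step of no known class is estimated by its electronic reaction energy plus 4.5 kcal/mol, with 1.1 kcal/mol as the margin. That margin comes from the classes counted, most of them cycloadditions, and holds less often outside them. The 389 steps counted for this class have their median correction at +4.1 kcal/mol, and four in five of the corrections lie between +3.7 kcal/mol and +4.6 kcal/mol; this step's own correction lies inside that range. To estimate the reaction energy with zero-point energy of a further step of this class, add 4.1 kcal/mol to its electronic reaction energy and allow 0.5 kcal/mol (how far that range reaches from its median); both margins are on the correction between the two kinds of energy, neither on the level's own error. Here the rule by the count of molecules yields -29.8 kcal/mol and the calculation -30.2 kcal/mol: a gap of 0.4 kcal/mol, inside that rule's margin of 1.1 kcal/mol. The class's rule on this step: -34.3 kcal/mol plus 4.1 kcal/mol gives -30.2 kcal/mol, which is the computed value to the tenth; of the two the class's rule lands nearer.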